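The bonds to be made and broken are read off the labels of `C=[CH:3][CH:9]=O.N[NH2:8]>>C=[CH2:3].N[NH:8][CH:9]=O`. The steps classed with this one are steps that start from two molecules, taken from a public data set and computed anew; they share one pattern of bonds with it: a carbon-hydrogen bond forms, a carbon-nitrogen bond forms, a carbon-carbon bond breaks and a hydrogen-nitrogen bond breaks. The sorting looks at the changing bonds and at which of them share an atom, at nothing beyond in the molecules; the members hold up to 10 non-hydrogen atoms. Two bonds form, H8-C3 and N8-C9, and two break, N8-H8 and C9-C3. H8 passes from N8 to C3, and C9 passes from C3 to N8. One reactant is acrolein, in which C3 is an alkene carbon bearing one hydrogen and double-bonded to a terminal methylene carbon, and C9 is a carbonyl carbon bearing one hydrogen and the oxygen; the single bond C9-C3 joins the two. The other reactant is hydrazine, in which N8 bears H8, a second hydrogen and the amino nitrogen. At the saddle point the reacting atoms H8, C3, C9 and N8 form a ring of four atoms. The new bonds give two products: C3 now bears the former H8 and is a carbon of ethene, and N8 now bears C9, which makes formohydrazide, a formyl group on one nitrogen of hydrazine. On geometries from B3LYP-D3(BJ)/def2-SVP throughout: electronic energies in the gas phase, with barriers from the separated molecules. +7.7 kcal/mol: by so much this step's barrier moves from B3LYP-D3(BJ)/def2-SVP, 51.4 kcal/mol, to ωB97M-V/def2-TZVP, 59.1 kcal/mol. In its class, 90 steps computed alike, the same change comes to +7.3 kcal/mol in the median and to between +3.6 kcal/mol and +8.7 kcal/mol in eight of ten: this step lies inside that span. Add the class's median to a barrier at B3LYP-D3(BJ)/def2-SVP: in eight of ten or more of these steps the sum lay within 3.7 kcal/mol of the barrier at ωB97M-V/def2-TZVP; on a next step of the class allow for as much. With nothing added this step's barriers at B3LYP-D3(BJ)/def2-SVP and at ωB97M-V/def2-TZVP lie 7.7 kcal/mol apart; the sum with the median, 58.7 kcal/mol, is 0.4 kcal/mol off, within the allowance. The 90 steps counted include this step.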